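Three bonds have to change in `C[N+:8](C)([O-:3])[C:7]1(C2CC2)CC[CH2:2]1>>C[N:8](C)[OH:3].C1CC1[C:7]1=[CH:2]CC1`: H2-O3 forms, H2-C2 breaks and C7-N8 breaks. The step drawn here, read from left to right, is a Cope elimination.

Start on the left. N8 carries two methyl groups and a formal plus charge, and O3, bonded to it, carries a formal minus charge. The fourth bond of N8 runs to C7. C7 is a carbon of a four-membered ring and also bears a cyclopropyl group. C2 is the ring neighbour of C7, and H2 is one of the hydrogens on C2. No bond of the cyclopropyl group stands among those that change.

Now the right. C2-C7 rises to a double bond inside the four-membered ring, and C7 keeps the cyclopropyl group. N8 keeps both methyl groups and is neutral, and O3 is neutral too, now bonded to the former H2 as well as N8.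

How high is the barrier to this change? And how far does that number differ from level to level? The saddle point and the minima on both sides were optimised at B3LYP-D3(BJ)/def2-SVP, and each other level here is a single point on those structures. Here the level is B3LYP-D3(BJ)/def2-SVP in the gas phase, energies are told in electronic energy and a barrier is measured from the reactant at its lowest located minimum, save where something else is named.

The step has a barrier that comes to 22.0 kcal/mol in electronic energy above the reactant at its lowest located minimum at B3LYP-D3(BJ)/def2-SVP in the gas phase. A change of basis set, on the same structures, brings a barrier that comes to 24.2 kcal/mol in electronic energy above the reactant at its lowest located minimum at B3LYP-D3(BJ)/def2-TZVP//B3LYP-D3(BJ)/def2-SVP in the gas phase. A change of functional, back on the original basis set, gives a barrier that comes to 27.2 kcal/mol in electronic energy above the reactant at its lowest located minimum at ωB97X-D/def2-SVP//B3LYP-D3(BJ)/def2-SVP in the gas phase.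

What about the other end of the step, where the two product molecules have parted? The calculation starts from a reaction energy of 11.8 kcal/mol in electronic energy between the separate, relaxed molecules of the two sides at B3LYP-D3(BJ)/def2-SVP in the gas phase. The change of basis set brings a reaction energy of 8.3 kcal/mol in electronic energy between the separate, relaxed molecules of the two sides at B3LYP-D3(BJ)/def2-TZVP//B3LYP-D3(BJ)/def2-SVP in the gas phase. The change of functional gives a reaction energy of 13.8 kcal/mol in electronic energy between the separate, relaxed molecules of the two sides at ωB97X-D/def2-SVP//B3LYP-D3(BJ)/def2-SVP in the gas phase.

Now back to the barrier, set against the level at which the structures were optimised. Take the basis set: from B3LYP-D3(BJ)/def2-SVP to B3LYP-D3(BJ)/def2-TZVP//B3LYP-D3(BJ)/def2-SVP the barrier, counted from the reactant at its lowest located minimum, rises by 2.2 kcal/mol; both barriers are in electronic energy in the gas phase. Take the functional next: from B3LYP-D3(BJ)/def2-SVP to ωB97X-D/def2-SVP//B3LYP-D3(BJ)/def2-SVP the barrier, counted from the reactant at its lowest located minimum, rises by 5.2 kcal/mol; both barriers are in electronic energy in the gas phase. Outside that comparison, ωB97M-V/def2-TZVP, which benchmarks usually find more accurate, gives this step a barrier of 32.1 kcal/mol and a reaction energy of +12.4 kcal/mol on the same geometries.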